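Start with what the forecaster had. It saw the structures, the bonds that change, the level, the medium and the question. It saw no number of the calculation. I begin from the same place and write the step down as drawn: `CC(=O)N[c:3]1o[cH:1][cH:9][cH:2]1.CC/[CH:8]=[N:7]/C>>CC[C@@H:8]1[C@H:1]2O[C@:3](NC(C)=O)([CH:2]=[CH:9]2)[N:7]1C`

The step drawn here, read from left to right, is a hetero-Diels-Alder reaction of a diene with a heterodienophile.

Partner A is `CC(=O)N[c:3]1[cH:2][cH:9][cH:1]o1`, which bears C1, C2, C3 and C9, and partner B is `CC/[CH:8]=[N:7]/C`, which bears N7 and C8.

I read the drawing. Partner A holds a ring of five atoms: C1, C9, C2, C3 and one oxygen. The amide nitrogen hangs on C3. In partner B, C8 carries the ethyl group and N7 carries a methyl group, and a double bond joins the two. C1-C8 forms. C3-N7 forms. C8-N7 drops to a single bond. In the ring, C1-C9 drops to a single bond, C2-C3 drops to a single bond, and C9-C2 rises to a double bond. The ring oxygen stays bonded to C1 and C3 and ends up as a bridge in the product.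

Now the forecaster's reasoning, as I retell it. The forecaster reasoned that the amide group on C3 would push electron density through the ring. That push should lift the highest occupied orbital of the diene. The forecaster expected the largest coefficient of that orbital on C1. The forecaster reasoned that C8 would be the electrophilic end of partner B, and that C1-C8 would pair nucleophile with electrophile. The forecaster expected C1-C8 to be the further formed bond at the transition state. C3-N7 should trail, because C3 would be the substituted carbon and N7 the less electrophilic end. The forecaster guessed a distance for each of the two.

The height came next. The forecaster reasoned that the barrier would stay up, because partner B would go in unactivated and the ring would give up its stabilisation. The forecaster expected the donor on the ring and the polar partner B to bring the barrier down again. The forecaster guessed one figure for that barrier. The forecaster judged that the transition state would be central, since one bond would be fairly formed and the other only beginning.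

I put all that aside and open the calculation. The saddle point is endo, and the reacting atoms form a ring of six atoms. I take the new bonds one at a time.

The optimised structure has C1-C8 at 1.85 Å at the transition state.

The forecast of 2.10 Å for C1-C8 turned out 0.25 Å too long.

Its other forming bond comes out with C3-N7 at 2.28 Å.

The forecast of 2.60 Å for C3-N7 turned out 0.32 Å too long.

The path ends with C1-C8 at 1.57 Å at the product end of the path and C3-N7 at 1.50 Å.

Now the height of the climb. Unless something else is named, barriers are counted from the separated molecules and given in electronic energy, in the gas phase, at M06-2X/def2-TZVP//B3LYP-D3(BJ)/def2-SVP. I split the climb into its parts. The 28.2 kcal/mol of electronic energy to distort partner A, the 23.8 kcal/mol of electronic energy to distort partner B and the electronic interaction energy of -26.4 kcal/mol between them add up to the barrier of 25.6 kcal/mol in electronic energy above the separated molecules at B3LYP-D3(BJ)/def2-SVP in the gas phase.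

The barrier I carry forward is a barrier that comes to 30.1 kcal/mol in electronic energy above the separated molecules at M06-2X/def2-TZVP//B3LYP-D3(BJ)/def2-SVP in the gas phase.

The blind forecast of 22.0 kcal/mol for the barrier in electronic energy above the separated molecules at M06-2X/def2-TZVP//B3LYP-D3(BJ)/def2-SVP in the gas phase turned out 8.1 kcal/mol too low.

I check the two ends of the step as well. The calculation gives a reaction energy that comes to -0.1 kcal/mol in electronic energy between the separate, relaxed molecules of the two sides at M06-2X/def2-TZVP//B3LYP-D3(BJ)/def2-SVP in the gas phase.

One question remains: how far have the bonds come at the saddle point? By bond order is meant the Wiberg bond order in the IAO basis, by charge the IAO charge, at B3LYP-D3(BJ)/def2-SVP. The two new bonds appear as C1-C8 with a bond order of 0.60 at the transition state and C3-N7 with a bond order of 0.30. I look at the old ring next, which shows C1-C9 with a bond order of 1.19, C2-C3 with a bond order of 1.23 and C9-C2 with a bond order of 1.60. In partner B the computed structure has C8-N7 with a bond order of 1.34.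

I measure that against the product. C1-C8 has covered 63% of the way to its product bond order at the transition state, and C3-N7 has covered 32% of the way to its product bond order. C1-C8 is further along than C3-N7 at the transition state. On average the two forming bonds stand at 48% of their change in bond order at the transition state. The structure carries a synchronicity of 0.67 at the transition state. Along the path the bonds change in one stage.

The blind forecast that the transition state would be central holds: the transition state is central.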